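Which bonds change in the step `COC[c:1]1o[cH:5][cH:7][cH:8]1.C[N:3]=[O:4]>>COC[C@:1]12O[C@H:5]([CH:7]=[CH:8]1)[N:3](C)[O:4]2`, and how large is the correction to its reaction energy?

The ring of atoms in which the bonds change has six members: C1, C8, C7 and C5 of the furan, and N3 and O4 of its partner. The left side holds two molecules: `COC[c:1]1[cH:8][cH:7][cH:5]o1`, a furan carrying one substituent, and `C[N:3]=[O:4]`, nitrosomethane, with a double bond between N3 and O4. The right side holds one molecule, `COC[C@@:1]12[CH:8]=[CH:7][C@@H:5](O1)[N:3](C)[O:4]2`, a bicyclic compound in which the furan oxygen bridges C1 and C5.

As drawn, from left to right, this step is a hetero-Diels-Alder reaction of a diene with a heterodienophile.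

The diene is the chain of C1, C8, C7 and C5, drawn with double bonds at C8-C1 and C5-C7, and N3-O4 is the heterodienophile. Two bonds form: C5-N3 and C1-O4. No pair of bonded atoms comes apart; the other changes are changes of order. C8-C1 drops to a single bond, C5-C7 drops to a single bond, N3-O4 drops to a single bond, and C7-C8 rises to a double bond. C1 carries the methoxymethyl group and C5 a hydrogen, while N3 carries a methyl group. The nitrogen end of the heterodienophile thus bonds to the unsubstituted end of the diene, and the oxygen end bonds to the substituted one. On the right side, C1 and C5 are both stereocentres.

The geometries, the harmonic frequencies and the energies all come from one level, B3LYP-D3(BJ)/def2-SVP in the gas phase; the two reaction energies told here are taken between the separate, relaxed molecules of the two sides, as the product side's energy less the reactant side's; in this class two molecules become one. In electronic energy the reaction energy is -6.3 kcal/mol, with zero-point energy -2.4 kcal/mol: this step's correction comes to +3.9 kcal/mol. Every vibration keeps some energy even at absolute zero, its zero-point energy; two molecules end as one, so free motion has turned into further vibrations, and the product side holds more zero-point energy. Across all classes, over 22,029 computed steps in which two molecules become one (none larger than 28 non-hydrogen atoms), the median correction is +4.5 kcal/mol, four in five from +3.4 kcal/mol to +5.6 kcal/mol; where no class is known, add 4.5 kcal/mol to the electronic reaction energy and keep a margin of 1.1 kcal/mol. That margin comes from the classes counted, most of them cycloadditions, and holds less often outside them. Within the class, over 648 counted steps, the correction has its median at +5.0 kcal/mol; +3.4 kcal/mol to +5.7 kcal/mol holds four of five; the step told here stands inside that range. The class's rule gives a further step's reaction energy with zero-point energy as its electronic reaction energy plus 5.0 kcal/mol, give or take 1.6 kcal/mol, as far as that range reaches from the median; such a margin covers the correction alone and says nothing of how accurate either reaction energy is. On this step, by the count of molecules alone, -6.3 kcal/mol plus 4.5 kcal/mol gives -1.8 kcal/mol, 0.6 kcal/mol from the computed -2.4 kcal/mol: inside the count's margin of 1.1 kcal/mol. With the class known, -6.3 kcal/mol plus 5.0 kcal/mol comes to -1.3 kcal/mol, which leaves 1.1 kcal/mol to the computed -2.4 kcal/mol, inside the class's margin of 1.6 kcal/mol; on this step the rule by the count of molecules is the closer of the two.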